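Start with what the drawing gives you: `C[C:1]#[N+:5][CH2-:6].c1ccc([C:3]#[CH:4])nc1>>C[C:1]1=[N:5][CH2:6][CH:4]=[C:3]1c1ccccn1`. In the nitrile ylide `[CH2-:6][N+:5]#[C:1]C`, C1 carries a methyl group, C6 is a plain methylene end, and N5 sits between them. The alkyne brings C3 and C4. C4 is the terminal carbon with its hydrogen, and C3 holds the group that varies. Two bonds form, C1-C3 and C6-C4. The product `CC1=NCC=C1c1ccccn1` has a five-membered ring.

One partner is the 2-pyridyl alkyne `[CH:4]#[C:3]c1ccccn1`, and the other is the tert-butyl alkyne `[CH:4]#[C:3]C(C)(C)C`. The change therefore sits right on C3, an atom that gains a bond, and C4 is its neighbour.

The forecaster reasoned that the ylide would pair best with an alkyne carrying a low empty orbital. The 2-pyridyl ring should pull that orbital down, and its nitrogen should add to the pull. The tert-butyl group should do the opposite, and its three methyl groups should stand in the way of C1. The forecaster concluded that the 2-pyridyl member would have the lower barrier. It expected both effects to point the same way, and it guessed a size for the gap.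

Unless something else is named, barriers are counted from the separated molecules and given in electronic energy, in the gas phase, at ωB97M-V/def2-TZVP//B3LYP-D3(BJ)/def2-SVP. The blind forecast that the 2-pyridyl member would have the lower barrier holds: the barrier in electronic energy above the separated molecules at ωB97M-V/def2-TZVP//B3LYP-D3(BJ)/def2-SVP in the gas phase for the 2-pyridyl member, 4.8 kcal/mol, is lower than that for the tert-butyl member, 8.5 kcal/mol. As for the size of the gap, the blind forecast of 5.0 kcal/mol for the gap by which the 2-pyridyl member would lie below the other, both barriers taken in electronic energy above the separated molecules at ωB97M-V/def2-TZVP//B3LYP-D3(BJ)/def2-SVP in the gas phase, came out 1.3 kcal/mol too large, which counts as a hit. Between the two members, the barrier in electronic energy above the separated molecules at ωB97M-V/def2-TZVP//B3LYP-D3(BJ)/def2-SVP in the gas phase of the 2-pyridyl member lies 3.7 kcal/mol below that of the tert-butyl member.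

Now to the transition states. The bond orders are of Wiberg's kind, in the IAO basis, at B3LYP-D3(BJ)/def2-SVP. The varied group stands on C3. The bond to look at is C1-C3: C1-C3 at the transition state of the tert-butyl member, 2.56 Å, is longer than that bond at the transition state of the 2-pyridyl member, 2.49 Å. At the other end of the alkyne, C6-C4 at the transition state of the 2-pyridyl member, 2.54 Å, is longer than that bond at the transition state of the tert-butyl member, 2.41 Å.

Next, each member by itself. In the tert-butyl member, C6-C4 at the transition state of the tert-butyl member, 2.41 Å, is shorter than C1-C3, 2.56 Å, and C6-C4 and C1-C3 are about equally far along at the transition state of the tert-butyl member. In the 2-pyridyl member, C1-C3 at the transition state of the 2-pyridyl member, 2.49 Å, is shorter than C6-C4, 2.54 Å. Across the pair, the transition state is early in both members, and the two members are about the same in the mean share of their change in bond order that the two forming bonds have made and the synchronicity, all at the transition state.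

At the product end of the step, the reaction energy in electronic energy between the separate, relaxed molecules of the two sides at ωB97M-V/def2-TZVP//B3LYP-D3(BJ)/def2-SVP in the gas phase for the tert-butyl member, -94.3 kcal/mol, is higher than that for the 2-pyridyl member, -99.1 kcal/mol. One last look at the barriers: the barrier in electronic energy above the separated molecules at B3LYP-D3(BJ)/def2-SVP in the gas phase for the 2-pyridyl member, 1.8 kcal/mol, is lower than that for the tert-butyl member, 6.3 kcal/mol.

Does the C1-C3 distance at the transition state go along with the barrier here?

In this pair the lower barrier in electronic energy above the separated molecules at ωB97M-V/def2-TZVP//B3LYP-D3(BJ)/def2-SVP in the gas phase goes with the shorter C1-C3 distance at the transition state.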